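Start with the groups at the reacting atoms, and keep this drawing in front of you: `COC(=O)C[C:7][O:4]C.C[SiH3:1]>>COC(=O)C[C@H:7]([O:4]C)[SiH2:1]C`. As drawn, from left to right, this step is an insertion of a singlet carbene into the Si-H bond of a hydrosilane.

What sits at C7 in the carbene, `COC(=O)C[C:7][O:4]C`? You find a methoxy group, attached through O4, and a methylene group. That methylene group separates C7 from the carbonyl carbon of a methyl ester. Count the bonds at C7 and you reach two, with no hydrogen among them. And the partner? It is methylsilane, `C[SiH3:1]`, where Si1 bears a methyl group and three hydrogens, one of them named H1.

Now read across to the right side, where one molecule stands: `COC(=O)C[C@H:7]([O:4]C)[SiH2:1]C`. Which bonds are new there? Look at C7 again: C7-Si1 forms, and C7-H1 forms. Which bond is gone? Si1-H1 breaks, and it is the one bond in the drawing that does. Where does H1 end up? It sits on C7, the carbon that had no hydrogen on the left. Si1 now bears two hydrogens, and its new bond runs to the former carbene carbon. What has C7 become? It is a carbon with four different groups, and the drawing gives it one definite configuration.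

Geometries, harmonic frequencies and energies are all computed at B3LYP-D3(BJ)/def2-SVP in the gas phase; both reaction energies are taken between the separate, relaxed molecules of the two sides, the reactant side's energy being taken off the product side's; the class is one in which two molecules become one; 298.15 K, every species an ideal gas at 1 atm; the entropy term means minus the temperature times the entropy of the product side less that of the reactant side, so lost entropy shows as a plus. In electronic energy the reaction energy is -75.5 kcal/mol, in free energy -59.1 kcal/mol: this step's correction comes to +16.4 kcal/mol. The entropy term alone comes to +12.0 kcal/mol: the product is one molecule where two moved and turned freely, and that motion is now vibration; the rest of the correction, +4.4 kcal/mol, is zero-point energy and thermal enthalpy. Over all 30,148 computed steps in which two molecules become one, whatever their class, none larger than 28 non-hydrogen atoms, the corrections have their median at +18.1 kcal/mol; +16.0 kcal/mol to +19.8 kcal/mol holds four in five; for a similar step of a class not counted here the rule by the count of molecules says: add 18.1 kcal/mol to its electronic reaction energy; margin 2.1 kcal/mol. That margin comes from the classes counted, most of them cycloadditions, and does not hold for every class: many steps that join two molecules add only about 15 kcal/mol. In this class by itself 41 steps are counted: a median correction of +16.6 kcal/mol, with four in five from +15.4 kcal/mol to +18.3 kcal/mol; this step's own correction lies inside that range. With the class known, add 16.6 kcal/mol to a further step's electronic reaction energy to get the one in free energy, with a margin of 1.7 kcal/mol, and at least four in five of the counted corrections lie that near the median; neither margin says how accurate a reaction energy is at this level: each measures the spread of the correction. On this step, by the count of molecules alone, -75.5 kcal/mol plus 18.1 kcal/mol gives -57.4 kcal/mol, which lies 1.7 kcal/mol from the computed -59.1 kcal/mol: inside the count's margin of 2.1 kcal/mol. With the class's median instead, -75.5 kcal/mol plus 16.6 kcal/mol makes -58.9 kcal/mol, 0.2 kcal/mol away from the computed -59.1 kcal/mol, inside the class's margin of 1.7 kcal/mol; the nearer estimate is the class's.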